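`O=[C:4]1[CH2:2][CH:9]=[CH:5][C@@H:1](c2c(F)c(F)c(F)c(F)c2F)[O:8]1>>O=[C:4]=[O:8].Fc1c(F)c(F)c(/[CH:1]=[CH:5]/[CH:9]=[CH2:2])c(F)c1F`

`O=[C:4]1[CH2:2][CH:9]=[CH:5][C@H:1](C2CCCC2)[O:8]1>>O=[C:4]=[O:8].C1CCC(/[CH:1]=[CH:5]/[CH:9]=[CH2:2])C1`

The two reactions shown share their class: either one, taken from left to right as drawn, is a retro-hetero-Diels-Alder loss of carbon dioxide from a 3,6-dihydro-2-pyranone to a diene.

The single change between the two structures is the group on C1: the pentafluorophenyl member carries a pentafluorophenyl ring there, the cyclopentyl member a cyclopentyl ring, each joined to C1 through one ring carbon. The left-hand side of each reaction is one molecule, built on a six-membered ring with one oxygen atom in it. Around that ring run C4, which also carries the carbonyl oxygen, then the methylene carbon C2, the double-bonded pair C9 and C5, C1 with its hydrogen, and O8, bonded to C4. The right-hand side holds two molecules: carbon dioxide, made up of C4, O8 and the carbonyl oxygen, and an open-chain diene with C1, C5, C9 and C2 in a row. Two bonds break in both members: C2-C4 breaks, and C1-O8 breaks. C2-C9 rises to a double bond, C5-C1 rises to a double bond, and O8-C4 rises to a double bond. C9-C5 drops to a single bond. The changed group sits directly on an atom whose bonds change: on the left-hand side C1 is bonded to O8, and on the right-hand side C1 is a terminal carbon of the diene, double-bonded to C5.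

The same structures, those optimised at B3LYP-D3(BJ)/def2-SVP, are used at both levels; for both members the reaction energy is taken between the separate, relaxed molecules of the two sides, right-hand side less left-hand side; reaction energies are ranked with their signs, the more negative being the lower, and not ranked at 1.0 kcal/mol or less apart; the reaction energies compared are electronic ones, for the gas phase.

The pentafluorophenyl member's reaction energy at B3LYP-D3(BJ)/def2-SVP amounts to -3.5 kcal/mol, the cyclopentyl member's to 3.7 kcal/mol, so that the pentafluorophenyl member lies 7.2 kcal/mol lower.

At B3LYP-D3(BJ)/def2-TZVP the pentafluorophenyl member shows a reaction energy of -10.4 kcal/mol, the cyclopentyl member one of -3.6 kcal/mol: the pentafluorophenyl member is lower in reaction energy by 6.8 kcal/mol.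

The difference, the cyclopentyl member's reaction energy less the pentafluorophenyl member's, is what a formal exchange would cost or give: the cyclopentyl member's reaction forwards together with the pentafluorophenyl member's backwards.

The shifts from B3LYP-D3(BJ)/def2-SVP to B3LYP-D3(BJ)/def2-TZVP are -6.9 kcal/mol (the pentafluorophenyl member) and -7.3 kcal/mol (the cyclopentyl member); with its sign, the difference is +7.2 kcal/mol before and +6.8 kcal/mol after the change, 0.4 kcal/mol apart.

The count for this class covers 388 pairs built from 307 reactions: the median sizes are 6.6 kcal/mol for the shift of a reaction energy and 0.3 kcal/mol for the change of a difference; in eight pairs out of ten the change stays at 0.8 kcal/mol or less; 286 pairs can be ranked at B3LYP-D3(BJ)/def2-SVP, and at B3LYP-D3(BJ)/def2-TZVP the ranking is unchanged in 260, reversed in none and lost, as too close, in 26; the pairs counted for the class include this pair.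

If a further pair from the class is to be judged, estimate the difference at B3LYP-D3(BJ)/def2-TZVP by the one at B3LYP-D3(BJ)/def2-SVP; eight times out of ten the two lie within 0.8 kcal/mol; in 260 of the 286 ranked pairs the lower member stays the same; one reaction energy alone shifts by 6.6 kcal/mol in the median, at least double the 0.3 kcal/mol of a difference; whether either level is right in itself, these counts do not say.

Held against that rule, this pair's difference changes by 0.4 kcal/mol, within the rule's 0.8 kcal/mol; at B3LYP-D3(BJ)/def2-SVP as at B3LYP-D3(BJ)/def2-TZVP, the lower reaction energy belongs to the pentafluorophenyl member.

How often such an estimate holds was counted on some computed cases of the class; for further cases it may hold less often.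

On the same geometries the more reliable ωB97M-V/def2-TZVP gives reaction energies of -1.8 kcal/mol for the pentafluorophenyl member and +3.7 kcal/mol for the cyclopentyl member. Whether the step for the cyclopentyl member is uphill or downhill therefore depends on the level.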